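`FC(F)(F)c1ccc(-c2cc[c:3]([N:7]=[N+:1]=[N-:2])[n:6]c2)cc1`

On the pyridine ring of this molecule the azide group sits on C3, and right next to C3 stands the ring nitrogen N6. The azide chain runs from C3 through N7 and N1 to N2, with N2 at its free end. The other neighbour of N6 is a ring carbon bearing hydrogen, and beyond it comes the ring carbon para to C3. That carbon carries a phenyl ring, and the phenyl ring carries a trifluoromethyl group para to the bond between the two rings. The remaining ring positions bear hydrogen, and nothing in the aryl part has a label.

Drawn with labels, the step is `FC(F)(F)c1ccc(-c2cc[c:3]([N:7]=[N+:1]=[N-:2])[n:6]c2)cc1>>FC(F)(F)c1ccc(-c2cc[c:3]3[n:7][n:1][n:2][n:6]3c2)cc1`. Reading it from left to right, one molecule goes in and one isomer comes out: all three azide nitrogens stay, and no atom leaves. The new bond N6-N2 forms, and it is the one connection on the right with no counterpart on the left. It closes a ring that runs from N6 through C3, N7, N1 and N2 and back to N6. The product has a five-membered ring of four nitrogens and one carbon, fused to the six-membered ring of the former pyridine. C3 and N6 are the two atoms shared by both rings, and N6 now has three bonds to ring atoms. C3-N7, drawn single on the left, gains double-bond character. On the left, N1 carries a formal plus charge and N2 a formal minus charge; on the right the drawing shows neither.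

For anyone handling this azide, the plain question is how much energy the closure costs.

Energies are electronic, at B3LYP-D3(BJ)/def2-SVP; the barrier is counted from the minimum at the reactant end of the path; each number in a solvent rests on single points at the gas-phase geometries and is set against the gas phase; 0.5 kcal/mol or less counts as about the same. For the closure from azide to fused ring, the calculation finds a barrier of 20.9 kcal/mol in the gas phase. In acetonitrile the conductor-like model lowers the barrier by 1.6 kcal/mol and SMD lowers it by 2.4 kcal/mol. In toluene the conductor-like model lowers the barrier by 0.8 kcal/mol and SMD lowers it by 1.5 kcal/mol. Acetonitrile leaves the barrier 0.8 kcal/mol below where toluene leaves it, both in the conductor-like model. The charges are IAO charges. The labelled atoms are the ring carbon C3, the ring nitrogen N6 and the three azide nitrogens N7, N1 and N2, and at them N6-N2 forms, C3-N7 gains double-bond character and N1-N2 gives up bond order. The labelled atoms bear 0.38 e less charge, whatever its sign, at the transition state than at the reactant end of the path. In every 100 steps computed alike whose labelled atoms bear over 0.10 e less charge, signs aside, at the transition state, acetonitrile in the conductor-like model lowers the barrier in 31, raises it in 33 and leaves it about the same in 36: this step belongs to the 31 with the lower barrier; in SMD acetonitrile lowers this step's barrier.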